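Read from the structures, `C[CH2:9][S:4][S@@:5](c1c(F)c(F)c(F)c(F)c1F)=[O:1]>>C[CH:9]=[S:4].Fc1c(F)c(F)c([S:5][OH:1])c(F)c1F` places an ethyl group on one sulfur and a pentafluorophenyl ring on the other. As drawn, from left to right, this step is a syn elimination of a thiosulfinate over five centres, giving a thiocarbonyl compound and a sulfenic acid. C9 is the methylene carbon of the ethyl group: it bears the methyl group, H9, a second hydrogen and S4. S4 bears nothing beyond C9 and S5. S5 is a stereocentre as drawn, with three neighbours: S4, O1, drawn doubly bonded, and the ring. The ring carbon bonded to S5 has a fluorine-bearing carbon on each side, and the ring carries five fluorine atoms. Four heavy atoms stand in a row, C9, S4, S5 and O1, with H9 on the carbon end, and O1 bears no hydrogen in the reactant. H9 passes from C9 to O1. Two bonds break, H9-C9 and S4-S5, and one forms, H9-O1. At the saddle point the reacting atoms form a ring of five atoms. C9-S4 rises to a double bond in `C[CH:9]=[S:4]`, where C9 now bears the methyl group and one hydrogen. S5-O1 drops to a single bond in `[OH:1][S:5]c1c(F)c(F)c(F)c(F)c1F`, where O1 now bears the former H9 and S5 now has two neighbours, O1 and the ring. On geometries from B3LYP-D3(BJ)/def2-SVP throughout: electronic energies in the gas phase, with barriers from the reactant at its lowest located minimum. From M06-2X/def2-TZVP to ωB97M-V/def2-TZVP this step's barrier goes from 23.7 kcal/mol to 26.2 kcal/mol: by +2.5 kcal/mol. In its class the 96 steps computed alike have a median move of +2.1 kcal/mol; between +1.8 kcal/mol and +2.2 kcal/mol fall eight of ten moves: this step lies over the upper end of that span. For a next step of this class computed alike, add the class's median to its barrier at M06-2X/def2-TZVP and allow 0.3 kcal/mol either way for the barrier at ωB97M-V/def2-TZVP: in the class itself that held for eight of ten or more of the steps. With nothing added this step's barriers at M06-2X/def2-TZVP and at ωB97M-V/def2-TZVP lie 2.5 kcal/mol apart; adding the median gives 25.8 kcal/mol and leaves 0.4 kcal/mol: outside the allowance. This step does not belong to the 96 steps counted.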